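Which bonds have to be made, and which have to lose their double-bond character, in `O=[C:2]=[CH:9]F.C1C[CH:4]=[CH:5]O1>>O=[C:2]1[C@@H:9](F)[C@H:5]2OCC[C@@H:4]12`? The step drawn here, read from left to right, is a [2+2] cycloaddition of a ketene with an alkene to a cyclobutanone. You need two new bonds here: C9-C5 forms and C2-C4 forms. Each joins a carbon of the ketene to a carbon of the alkene. What does the ketene carry at its reacting atoms? C2 lies between oxygen and C9: it has a double bond to each of them and bears no hydrogen. C9 bears one hydrogen and one fluorine. And what is the alkene? It is a five-membered ring of four carbons and one oxygen, with one double bond, C4-C5. C5 is bonded to the ring oxygen and bears one hydrogen. C4 is bonded to a methylene group of the ring and also bears one hydrogen. A further methylene group links that one to the ring oxygen. So which atom finds which partner? You join C9, the carbon with the fluorine, to C5, the carbon with the ring oxygen, and you join C2 to C4. C9-C2 drops to a single bond, and C4-C5 drops to a single bond. The double bond from C2 to its oxygen stays as drawn. What is new in the product? You now have a four-membered ring of C2, C9, C5 and C4, fused to the five-membered ring along C4-C5. In it, C2 is a ketone carbon, C9 keeps its fluorine and its hydrogen, and C9, C5 and C4 are drawn with defined configuration. Barriers from the complex of the two partners, in electronic energy, in the gas phase, on geometries optimised at B3LYP-D3(BJ)/def2-SVP. From the separated molecules this step's barrier at B3LYP-D3(BJ)/def2-SVP reads -2.9 kcal/mol: the minus sign means that the saddle point lies below them; they first bind to a complex 6.1 kcal/mol below them, and from that complex the barriers here are counted. Keep basis-set superposition in mind: with a double-zeta basis, partners that sit close use each other's basis functions, so the complex and the saddle point both come out a few kcal/mol too low relative to the separated molecules. From B3LYP-D3(BJ)/def2-SVP to B3LYP-D3(BJ)/def2-TZVP this step's barrier goes from 3.2 kcal/mol to 4.1 kcal/mol: by +0.9 kcal/mol. Eight of ten of the 94 steps of its class computed alike show a move between +0.7 kcal/mol and +2.1 kcal/mol, with a median of +1.4 kcal/mol: this step lies inside that span. Add the class's median to a barrier at B3LYP-D3(BJ)/def2-SVP: in eight of ten or more of these steps the sum lay within 0.7 kcal/mol of the barrier at B3LYP-D3(BJ)/def2-TZVP; on a next step of the class allow for as much. For this step the sum is 4.6 kcal/mol and the barrier at B3LYP-D3(BJ)/def2-TZVP 4.1 kcal/mol: 0.5 kcal/mol apart, within the allowance; taken as it is, the barrier at B3LYP-D3(BJ)/def2-SVP misses that at B3LYP-D3(BJ)/def2-TZVP by 0.9 kcal/mol; this step is itself among the 94 steps counted.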